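`C=[C:8]([C:7](N)=[C:2](C)C)[NH:9]C`

Which bonds have to be made and broken among N9, C2, C7 and C8? Start from the drawing: `C=[C:8]([C:7](N)=[C:2](C)C)[NH:9]C>>C=[C:8]1[C-:7](N)[C:2](C)(C)[N@@H+:9]1C`. In this step, as in every member of its class, a carbon-nitrogen bond forms and a carbon-carbon double bond becomes a single bond; the members are steps that start from one molecule, all from a public data set and recomputed here. Of a structure only the changing bonds, and which of them have an atom in common, decide on membership; 10 non-hydrogen atoms is the largest member's size.

Now read the reactant with me. You have one open-chain molecule with two carbon-carbon double bonds, one running from a methylene end to C8 and one from C7 to C2. What sits on them? C8 carries a methylamino group through N9, and that nitrogen bears one hydrogen and one methyl group. C7 carries an amino group, and C2 carries two methyl groups. As drawn, the reactant has no formal charges.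

What has to be made? N9-C2 forms, and it is the one new bond of the step. What has to be broken? As drawn, no bond breaks outright: C7-C2 drops to a single bond. What is new in the product? You now see a ring of four atoms, N9, C2, C7 and C8, with the methylene end outside it on C8. N9 bears a formal positive charge, C7 bears a formal negative charge beside its amino group, and C2 has N9, C7 and its two methyl groups as its four neighbours.

B3LYP-D3(BJ)/def2-SVP, gas phase, for energies, geometries and harmonic frequencies alike; in this class one molecule passes through the saddle point, and both barriers count from the minimum at the reactant end of the path. Zero-point energy is what a molecule's vibrations keep at absolute zero; a barrier takes in its change from starting point to saddle point. -1.5 kcal/mol: that is the correction of this step, whose barrier is 64.0 kcal/mol in electronic energy and 62.5 kcal/mol with zero-point energy. The class is counted over 77 steps: their median correction is -2.0 kcal/mol, and four in five of them fall between -2.7 kcal/mol and -1.3 kcal/mol; the step told here lies inside that range. Taking 2.0 kcal/mol off the electronic barrier of each of these steps gave the one with zero-point energy to within 0.7 kcal/mol in at least four cases in five: the margin to keep. Here: 62.0 kcal/mol with the median correction, 62.5 kcal/mol by the calculation: 0.5 kcal/mol apart, inside the margin.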